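`[CH:7]#[N+:6][NH-:9].C[C:1]#[C:3]C#N`

What becomes of the bonds C7-C1, N9-C3, N6-N9, C7-N6 and C1-C3 in the step `[CH:7]#[N+:6][NH-:9].C[C:1]#[C:3]C#N>>C[c:1]1[cH:7][n:6][nH:9][c:3]1C#N`?

As drawn, from left to right, this step is a 1,3-dipolar cycloaddition of a nitrile imine to an alkyne.

Two bonds have to be made, C7-C1 and N9-C3, and neither exists in the starting molecules. No bond breaks outright: every pair of atoms linked on the left of the arrow is still linked on the right.

The nitrile imine `[CH:7]#[N+:6][NH-:9]` is a chain of three heavy atoms. C7, at one end, bears one hydrogen and is joined to N6 by a triple bond. N6, in the middle, bears no hydrogen and carries the formal positive charge. N9, at the other end, is joined to N6 by a single bond, bears one hydrogen and carries the formal negative charge. The chain has no substituent beyond these two hydrogens.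

The alkyne `C[C:1]#[C:3]C#N` has its triple bond between C1 and C3. C1 bears a methyl group and C3 bears a cyano group, so the two alkyne carbons differ as drawn. C7, the carbon end of the chain, is joined to C1, the carbon with the methyl group. N9, the nitrogen end, is joined to C3, the carbon with the cyano group. At the saddle point the reacting atoms C7, N6, N9, C3 and C1 form a ring of five atoms.

The product `C[c:1]1[cH:7][n:6][nH:9][c:3]1C#N` is a five-membered ring with two neighbouring nitrogens and no formal charges. The triple bonds C7-N6 and C1-C3 of the starting molecules are ring bonds here, as is N6-N9. C1 bears the methyl group, C3 the cyano group, C7 and N9 one hydrogen each, and N6 none.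

Both barriers count from the separated molecules, at B3LYP-D3(BJ)/def2-SVP in the gas phase, with geometries and harmonic frequencies of that level; in this class two molecules meet at the saddle point.

Zero-point energy is what a molecule's vibrations keep at absolute zero; a barrier takes in its change from starting point to saddle point.

This reaction's barrier: 5.9 kcal/mol in electronic energy, 7.2 kcal/mol with zero-point energy; the correction is +1.3 kcal/mol.

Four in five of 108 counted reactions of the class show a correction from +0.5 kcal/mol to +1.1 kcal/mol, median +0.8 kcal/mol.

Among these reactions a correction of +0.8 kcal/mol brought the electronic barrier to the one with zero-point energy, within a margin of 0.3 kcal/mol, in at least four cases in five.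

This reaction's own sum, 6.7 kcal/mol, misses the computed 7.2 kcal/mol by 0.5 kcal/mol: outside the margin.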